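In this sulfur compound, which has come further at the top of the climb, the bond being made or the bond being lost? The step, as drawn: `N#C[S@:5](=O)[O:1][CH2:4][C:6](Cl)=[CH2:3]>>N#C[S:5](=O)([CH2:3][C:6](Cl)=[CH2:4])=[O:1]`. The step drawn here, read from left to right, is a [2,3] rearrangement of an allyl sulfinate to an allyl sulfone.

Start on the left side. S5 carries the cyano group, a doubly bonded oxygen and O1. O1 is bonded to the methylene carbon C4, and C4 is joined to C6, which bears the chlorine. C6 is double-bonded to the methylene end, C3. To get to the right side, C3-S5 forms and C4-O1 breaks. The drawing shows the other bonds shifting in the same step: C3-C6 drops to a single bond, C6-C4 rises to a double bond, and O1-S5 rises to a double bond. Sulfur ends up holding two doubly bonded oxygens, the cyano group and C3, and the chlorine stays on C6.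

So the questions for a chemist holding this drawing are simple. How stretched are the two bonds at the saddle point? How far has each one come? Which atoms take up the charge as the carbon-oxygen bond opens? And what does the whole move cost?

The reacting atoms C3, C6, C4, O1 and S5 form a ring of five atoms at the transition state. The optimised structure there has 2.54 Å for C3-S5 and 2.10 Å for C4-O1 at the transition state. For scale, the two ends of the path offer C4-O1 at 1.43 Å at the reactant end of the path and C3-S5 at 1.83 Å at the product end of the path.

How far has each bond come? Here the charges are IAO charges and the bond orders are of Wiberg's kind, in the IAO basis, at B3LYP-D3(BJ)/def2-SVP. The calculation has C3-S5 with a bond order of 0.21 at the transition state and C4-O1 with a bond order of 0.34. In terms of progress, C3-S5 has covered 28% of the way to its product bond order, and C4-O1 has covered 64% of the way to its product bond order. As for the sequence, along the path C3-S5 lags behind C4-O1. The step has a synchronicity of 0.61 at the transition state, and along the path the bonds change in one stage.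

Where between the two ends does this structure lie? The two forming and breaking bonds have made 46% of their change in bond order on average at the transition state, and this is a central transition state.

Now the charge. The bridging oxygen goes from O1 with a charge of -0.54 e at the reactant end of the path to O1 with a charge of -0.73 e at the transition state. Its neighbour goes from S5 with a charge of 1.35 e at the reactant end of the path to S5 with a charge of 1.51 e at the transition state.

Then the cost. The level is ωB97M-V/def2-TZVP//B3LYP-D3(BJ)/def2-SVP in the gas phase, the energies are given in electronic energy and a barrier is counted from the reactant at its lowest located minimum, unless something else is named. The calculation gives a 40.9 kcal/mol barrier above the reactant at its lowest located minimum, in electronic energy at ωB97M-V/def2-TZVP//B3LYP-D3(BJ)/def2-SVP in the gas phase. For the step as a whole, the computed result is a -4.8 kcal/mol reaction energy between the reactant and the product, each at its lowest located minimum, in electronic energy at ωB97M-V/def2-TZVP//B3LYP-D3(BJ)/def2-SVP in the gas phase.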